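`CN(C)C(=O)[C@@H:8]([CH3:7])[O:5][CH:6]=[O:3]`

Which bonds change when this formate ester splits into an alkene and formic acid, and how large is the barrier of that step? The ester oxygen O5 sits on C8, and C8 also carries the dimethylamide group, one hydrogen and the methyl carbon C7; on the other side of O5 stands the formyl carbon C6, with its own hydrogen and its double bond to O3. The reaction as drawn is `CN(C)C(=O)[C@@H:8]([CH3:7])[O:5][CH:6]=[O:3]>>CN(C)C(=O)[CH:8]=[CH2:7].[O:5]=[CH:6][OH:3]`. As drawn, from left to right, this step is an ester pyrolysis (syn elimination of an acid from a carboxylic or carbonic ester).

The reactant `[CH3:7][C@@H:8]([O:5][CH:6]=[O:3])C(=O)N(C)C` is a single molecule, and C8 is its stereocentre. The reacting atoms lie along one chain: H7 on C7, C7 on C8, C8 on O5, O5 on C6, C6 on O3. H7 is one of the three hydrogens of the methyl carbon C7, and the other two stay on C7. O3 bears no hydrogen in the reactant. The hydrogen on C6 stays where it is, and the dimethylamide group keeps all its bonds as drawn, standing on C8 outside the chain.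

Six bonds change in this step. H7-C7 breaks and H7-O3 forms. C8-O5 breaks, and C7-C8 rises to a double bond. O5-C6 rises to a double bond, and C6-O3 drops to a single bond. At the saddle point the reacting atoms H7, O3, C6, O5, C8 and C7 form a ring of six atoms, with the amide carbonyl group s-cis to the forming C7-C8 double bond. New in `[CH2:7]=[CH:8]C(=O)N(C)C` is the carbon-carbon double bond, with C7 a methylene end and C8 bearing one hydrogen and the dimethylamide group, its stereocentre gone. New in `[O:5]=[CH:6][OH:3]` are the carbonyl oxygen O5 and the hydroxyl oxygen O3, which bears the former H7.

In this class one molecule passes through the saddle point; level, geometries and harmonic frequencies: B3LYP-D3(BJ)/def2-SVP; an ideal gas, 298.15 K, 1 atm; barriers count from the reactant at its lowest located minimum. A Gibbs free energy of activation adds to the electronic barrier the changes in zero-point energy, thermal enthalpy and, times minus the temperature, entropy. In electronic energy 46.6 kcal/mol, in free energy 42.0 kcal/mol: this reaction's correction comes to -4.6 kcal/mol. The entropy term alone comes to -0.1 kcal/mol: a single molecule keeps its translation and nearly all its rotation on the way to the saddle point. Over 208 counted reactions of the class: a median of -4.8 kcal/mol, -5.8 kcal/mol to -3.8 kcal/mol for four in five; here it lies inside that range. For a further reaction of the class: its electronic barrier less 4.8 kcal/mol, margin 1.0 kcal/mol: enough in at least four of five counted reactions. For this reaction the median correction gives 41.8 kcal/mol, the computed barrier 42.0 kcal/mol: a gap of 0.2 kcal/mol, inside the margin.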